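`Br[C:9](CCC/[CH:1]=[CH:5]/[CH:3]=[CH2:6])=[CH2:7]`

Bromine sits on C9 in `Br[C:9](CCC/[CH:1]=[CH:5]/[CH:3]=[CH2:6])=[CH2:7]>>Br[C@@:9]12CCC[C@H:1]1[CH:5]=[CH:3][CH2:6][CH2:7]2`, and C9 is double-bonded to C7, a methylene end that carries no other group. Three methylene groups lead from C9 to C1, and C1 carries a hydrogen beside that chain. From C1 runs a stretch of four carbons, C1, C5, C3 and C6, with double bonds at C1-C5 and C3-C6, and C6 is again a methylene end.

Two bonds form, C6-C7 and C1-C9. C3-C5 rises to a double bond, while C6-C3, C5-C1 and C7-C9 each drop to a single bond. A six-membered ring of C1, C5, C3, C6, C7 and C9 closes, and the three methylene groups with C1 and C9 make a five-membered ring, so the product has two fused rings with bromine on a carbon shared by both. The step drawn here, read from left to right, is an intramolecular Diels-Alder reaction. At the saddle point the ring fusion is trans.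

The saddle point and the minima on both sides were optimised at B3LYP-D3(BJ)/def2-SVP, and each other level in this account is a single point on those structures. Anyone planning to make this ring system has plain questions. How high is the barrier? How much energy separates reactant and product? How far do those two numbers differ from level to level?

Here the level is B3LYP-D3(BJ)/def2-SVP in the gas phase, energies are told in electronic energy and a barrier is measured from the reactant at its lowest located minimum, save where something else is named. The starting figure for the step is a barrier of 23.4 kcal/mol at B3LYP-D3(BJ)/def2-SVP in the gas phase, in electronic energy, above the reactant at its lowest located minimum. Between the two ends of the step, the calculation arrives at a reaction energy of -33.4 kcal/mol at B3LYP-D3(BJ)/def2-SVP in the gas phase, in electronic energy, between the reactant and the product, each at its lowest located minimum.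

Take B3LYP/6-31G(d) next. For the same saddle point, that single point yields a barrier of 31.2 kcal/mol at B3LYP/6-31G(d)//B3LYP-D3(BJ)/def2-SVP in the gas phase, in electronic energy, above the reactant at its lowest located minimum. The same level assigns the step a reaction energy of -26.7 kcal/mol at B3LYP/6-31G(d)//B3LYP-D3(BJ)/def2-SVP in the gas phase, in electronic energy, between the reactant and the product, each at its lowest located minimum. Going from B3LYP-D3(BJ)/def2-SVP to B3LYP/6-31G(d)//B3LYP-D3(BJ)/def2-SVP, in electronic energy in the gas phase, raises the barrier, counted from the reactant at its lowest located minimum, by 7.8 kcal/mol.

Keeping that basis set and changing the functional leads to M06-2X/6-31G(d). Here the saddle point stands at a barrier of 25.2 kcal/mol at M06-2X/6-31G(d)//B3LYP-D3(BJ)/def2-SVP in the gas phase, in electronic energy, above the reactant at its lowest located minimum. The step as a whole comes with a reaction energy of -39.0 kcal/mol at M06-2X/6-31G(d)//B3LYP-D3(BJ)/def2-SVP in the gas phase, in electronic energy, between the reactant and the product, each at its lowest located minimum. Going from B3LYP-D3(BJ)/def2-SVP to M06-2X/6-31G(d)//B3LYP-D3(BJ)/def2-SVP, in electronic energy in the gas phase, raises the barrier, counted from the reactant at its lowest located minimum, by 1.8 kcal/mol.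

The remaining name is PBE0-D3(BJ)/def2-TZVP, with another functional and another basis set. The saddle point now carries a barrier of 23.2 kcal/mol at PBE0-D3(BJ)/def2-TZVP//B3LYP-D3(BJ)/def2-SVP in the gas phase, in electronic energy, above the reactant at its lowest located minimum. For the whole step the calculation has a reaction energy of -38.3 kcal/mol at PBE0-D3(BJ)/def2-TZVP//B3LYP-D3(BJ)/def2-SVP in the gas phase, in electronic energy, between the reactant and the product, each at its lowest located minimum. Going from B3LYP-D3(BJ)/def2-SVP to PBE0-D3(BJ)/def2-TZVP//B3LYP-D3(BJ)/def2-SVP, in electronic energy in the gas phase, moves the barrier, counted from the reactant at its lowest located minimum, by 0.2 kcal/mol: the two values count as about the same.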